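`C[N:2](C)[CH:8](C)[C-:9]=[NH2+:4]`

Two bonds carry this step: N2-C9 forms and N2-C8 breaks. In the starting material `C[N:2](C)[CH:8](C)[C-:9]=[NH2+:4]` the dimethylamino nitrogen N2 is attached to C8, a carbon that also bears a methyl group and one hydrogen. Its neighbour C9 is drawn with a negative formal charge and a double bond to N4, which carries the positive one. In the product `C[N:2](C)/[C:9]([NH2:4])=[CH:8]/C` the dimethylamino group is attached to C9 and both formal charges are gone. C9-N4 drops to a single bond, so N4 ends as a plain amino group. C9-C8 rises to a double bond. The whole event is a shift of one amino group from a carbon to the carbon next door.

At the saddle point N2, C8 and C9 make up a three-membered ring, and the changing bond to N4 lies outside that ring. The saddle point and the minima on both sides of it were optimised at B3LYP-D3(BJ)/def2-SVP, and every other level named below is a single point on those structures.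

What does it cost to move the amino group across? And how does the answer depend on the level chosen to evaluate the energy? To keep the bookkeeping straight, energies are given in electronic energy at B3LYP-D3(BJ)/def2-SVP in the gas phase, unless something else is named, and a barrier is counted from the minimum at the reactant end of the path.

For the climb to the saddle point, the barrier in electronic energy above the minimum at the reactant end of the path in the gas phase, always with the saddle point and the minima on both sides as optimised at B3LYP-D3(BJ)/def2-SVP, comes to 38.4 kcal/mol at B3LYP-D3(BJ)/def2-SVP, 38.6 kcal/mol at B3LYP/def2-SVP, 41.1 kcal/mol at M06-2X/def2-TZVP and 42.0 kcal/mol at ωB97M-V/def2-TZVP.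

What does the step give back once N2 has arrived on C9? At the geometry's own level the calculation finds a reaction energy in electronic energy between the minima at the two ends of the path at B3LYP-D3(BJ)/def2-SVP in the gas phase that comes to -43.4 kcal/mol. Leaving the dispersion term out yields a reaction energy in electronic energy between the minima at the two ends of the path at B3LYP/def2-SVP//B3LYP-D3(BJ)/def2-SVP in the gas phase that comes to -43.7 kcal/mol. The next level in the list returns a reaction energy in electronic energy between the minima at the two ends of the path at M06-2X/def2-TZVP//B3LYP-D3(BJ)/def2-SVP in the gas phase that comes to -41.5 kcal/mol. The remaining one has a reaction energy in electronic energy between the minima at the two ends of the path at ωB97M-V/def2-TZVP//B3LYP-D3(BJ)/def2-SVP in the gas phase that comes to -39.5 kcal/mol.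

Now the shifts of the barrier against the level of the geometry, in the same order. As for the dispersion correction, at B3LYP-D3(BJ)/def2-SVP, in electronic energy, the D3(BJ) dispersion term moves the barrier, counted from the minimum at the reactant end of the path, by 0.2 kcal/mol, which counts as about the same. Set against B3LYP-D3(BJ)/def2-SVP, M06-2X/def2-TZVP//B3LYP-D3(BJ)/def2-SVP raises the barrier, counted from the minimum at the reactant end of the path, by 2.7 kcal/mol, both in electronic energy in the gas phase. Set against B3LYP-D3(BJ)/def2-SVP, ωB97M-V/def2-TZVP//B3LYP-D3(BJ)/def2-SVP raises the barrier, counted from the minimum at the reactant end of the path, by 3.6 kcal/mol, both in electronic energy in the gas phase.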